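`CC[C:3]#[N+:2][CH2-:6].C1[CH:1]=[CH:4]1`

As drawn, an ethyl group sits on C3, and C3 is tied to N2 by a triple bond. At the other end of this short chain stands C6, a bare methylene end with the formal negative charge, while N2 carries the formal positive charge. The second molecule is a small ring of three carbons with one double bond. C1 and C4 are the two ends of that double bond, each with a single hydrogen, and no other group sits on either of them. Partner A is `[CH2-:6][N+:2]#[C:3]CC`, which bears N2, C3 and C6, and partner B is `[CH:4]1=[CH:1]C1`, which bears C1 and C4.

As drawn, from left to right, this step is a 1,3-dipolar cycloaddition of a nitrile ylide to an alkene.

Two bonds form, C3-C1 and C6-C4, while C1-C4 drops to a single bond and C3-N2 drops to a double bond. The product has a five-membered ring fused to the three-membered one.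

The forecaster reasoned that an unactivated partner B should leave a modest frontier gap. It concluded that the barrier above the complex should be low. The forecaster judged that the ethyl group should hardly perturb the dipole. It reasoned that any bias should come from the dipole itself, and it pictured large orbital amplitude at the bent C3. The forecaster expected C3-C1 to be further along than C6-C4 at the saddle point. It expected C3-C1 to be the shorter of the two distances there.

How long are the two new bonds at the saddle point? The optimised structure has lengths of 2.51 Å for C3-C1 and 2.61 Å for C6-C4 at the transition state. For the bond at the ethyl end, the forecast of 2.20 Å for C3-C1 came out 0.31 Å too short. The forecast of 2.50 Å for C6-C4 came out 0.11 Å too short, which counts as a hit. In the product the same pairs of atoms end up with a C3-C1 distance of 1.50 Å at the product end of the path and a C6-C4 distance of 1.53 Å.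

Charges are IAO charges and bond orders are Wiberg bond orders in the IAO basis, at B3LYP-D3(BJ)/def2-SVP. C3-C1 has made 16% of its change in bond order at the transition state, and C6-C4 has made 15% of its change in bond order. The blind forecast that C3-C1 would be further along than C6-C4 at the transition state does not hold: C3-C1 and C6-C4 are about equally far along at the transition state. The neighbouring bonds show a bond order of 1.74 for C1-C4 at the transition state and a bond order of 1.49 for C6-N2. The transition state is early, and the path has a single stage.

Which partner gives electrons? Partner A has given up 0.12 e of charge at the transition state, and partner B has taken up 0.12 e of charge at the transition state. The frontier orbitals point the same way: the gap from the HOMO of partner A to the LUMO of partner B at B3LYP-D3(BJ)/def2-SVP, 5.4 eV, is smaller than the gap from the HOMO of partner B to the LUMO of partner A at B3LYP-D3(BJ)/def2-SVP, 6.8 eV.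

Now the energies: what follows is free energy (low modes after Grimme, 1 atm) at ωB97M-V/def2-TZVP on geometries from B3LYP-D3(BJ)/def2-SVP in the gas phase wherever nothing else is named, with each barrier counted from the complex of the two partners. What does it cost to bend each partner into shape? The electronic distortion energy of partner B at B3LYP-D3(BJ)/def2-SVP in the gas phase, 2.7 kcal/mol, is smaller than that of partner A, 5.8 kcal/mol. Against that cost stands an electronic interaction energy of -9.7 kcal/mol between the two distorted partners at the transition state at B3LYP-D3(BJ)/def2-SVP in the gas phase.

How high is the step itself? The calculation arrives at a 6.2 kcal/mol barrier in free energy (low modes after Grimme, 1 atm) above the complex of the two partners at ωB97M-V/def2-TZVP//B3LYP-D3(BJ)/def2-SVP in the gas phase. The blind forecast of 9.0 kcal/mol for the barrier in free energy (low modes after Grimme, 1 atm) above the complex of the two partners at ωB97M-V/def2-TZVP//B3LYP-D3(BJ)/def2-SVP in the gas phase came out 2.8 kcal/mol too high.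

Where does the step end? The two ends of the path are separated by a reaction energy in free energy (low modes after Grimme, 1 atm) between the minima at the two ends of the path at ωB97M-V/def2-TZVP//B3LYP-D3(BJ)/def2-SVP in the gas phase that comes to -93.1 kcal/mol.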